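`C[C:3](=[CH2:8])[C:7](C)=[O:1].C1C[CH:2]=[CH:4]O1>>C[C:3]1=[C:7](C)[O:1][C@H:2]2CCO[C@H:4]2[CH2:8]1`

`C[C:3](=[CH2:8])[CH:7]=[O:1].C1C[CH:2]=[CH:4]O1>>C[C:3]1=[CH:7][O:1][C@@H:2]2CCO[C@@H:4]2[CH2:8]1`

The two reactions shown share their class: either one, taken from left to right as drawn, is a hetero-Diels-Alder reaction of a heterodiene with an alkene.

One group separates the two structures: the group on C3 is an acetyl group in the acetyl member and a formyl group in the formyl member. C7 therefore carries a methyl group in the acetyl member and a hydrogen atom in the formyl member. In both members the left-hand side holds two molecules. One is the heterodiene, in which C3-C7 joins the double bonds C8-C3 and C7-O1; the other is the alkene, a five-membered ring that holds one oxygen atom, bonded to C4, and the double bond C4-C2. The right-hand side holds one molecule, in which a six-membered ring of O1, C2, C4, C8, C3 and C7 shares C2 and C4 with the five-membered ring. The right-hand side has two bonds that the left-hand side lacks: C8-C4 forms and O1-C2 forms. C8-C3 drops to a single bond, C7-O1 drops to a single bond and C4-C2 drops to a single bond, while C3-C7 rises to a double bond. The methyl group of the acetyl member and the hydrogen atom of the formyl member stand on C7 on both sides, directly on an atom whose bonds change: on the left-hand side C7 is the carbonyl carbon, on the right-hand side a ring carbon bonded to O1.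

Lower means further towards the negative; at 1.0 kcal/mol or less apart, two reaction energies are too close to call; only the medium changes; the reaction energies stay electronic and at B3LYP-D3(BJ)/def2-SVP; the same structures, those optimised in the gas phase, are used in both media; either member's reaction energy is a difference between the separate, relaxed molecules of the two sides: right-hand side less left-hand side.

In the gas phase the reaction energy of the acetyl member is -27.8 kcal/mol and that of the formyl member -29.1 kcal/mol; the formyl member's reaction energy is the lower of the two, by 1.3 kcal/mol.

The acetyl member has a reaction energy of -26.3 kcal/mol in a conductor-like polarizable continuum model of toluene, the formyl member one of -27.9 kcal/mol; the two differ by 1.6 kcal/mol, with the formyl member the lower.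

On paper, the formyl member's reaction forwards and the acetyl member's backwards add up to an exchange, whose energy is the formyl member's reaction energy less the acetyl member's.

As the medium changes, the acetyl member's reaction energy shifts by +1.5 kcal/mol, the formyl member's by +1.2 kcal/mol; the difference was -1.3 kcal/mol and becomes -1.6 kcal/mol: a change of 0.3 kcal/mol.

Within the class (112 counted pairs from 141 reactions), the median sizes are 1.4 kcal/mol for the shift of a reaction energy and 0.3 kcal/mol for the change of a difference; in eight pairs out of ten the change stays at 0.7 kcal/mol or less; for the 76 pairs that can be ranked in the gas phase, the ranking in the conductor-like model of toluene is the same in 74, reversed in none and too close to call in 2; that count includes this pair.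

On a further pair from this class, the difference in the conductor-like model of toluene can be put equal to the one in the gas phase, a rule that is off by 0.7 kcal/mol or less eight times out of ten; the lower member stays the lower in 74 of 76 pairs that can be ranked; for a single reaction energy the median shift is 1.4 kcal/mol, two times the difference's 0.3 kcal/mol or more; agreement between the two settings is counted; the accuracy of the continuum model is a separate matter.

Held against that rule, this pair's difference changes by 0.3 kcal/mol, within the rule's 0.7 kcal/mol; the formyl member stays the lower member, in the gas phase and in the conductor-like model of toluene.

How often such an estimate holds was counted on some computed cases of the class; for further cases it may hold less often.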